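The first reactant, `CO[CH:8]=[C:1]=O`, is a cumulated system. C8 bears a methoxy group and a hydrogen and is doubly bonded to C1, and C1 in turn is doubly bonded to a terminal oxygen. The second reactant, `C1CO[CH:7]=[CH:4]C1`, is a six-membered ring that contains one oxygen and one double bond. C7 is the end of that double bond attached directly to the ring oxygen, while C4 is the end attached to a ring methylene group. In the product, `CO[C@@H:8]1[C:1](=O)[C@H:7]2OCCC[C@@H:4]12`, the four labelled carbons make up a four-membered ring fused to the oxygen-containing six-membered ring. The carbonyl group remains on C1 and the methoxy group remains on C8.

Comparison of the drawings fixes the bookkeeping. C8-C4 forms, and C1-C7 forms. C8-C1 drops to a single bond, and C7-C4 drops to a single bond. The carbonyl carbon thus ends up joined to the carbon next to the ring oxygen, and the methoxy-bearing carbon ends up joined to the carbon next to the methylene group. The drawings leave three matters open. Do the two new bonds close together or one after the other? Where on the path does the transition state lie? How high is the barrier?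

Two conventions are needed for the walk along the path. As to the bonding measures, bond orders are Wiberg bond orders in the IAO basis and charges are IAO charges. As to the energies, barriers are counted from the complex of the two partners; unless something else is named they are given in electronic energy, in the gas phase, at B3LYP-D3(BJ)/def2-SVP.

The walk starts on the reactant side of the summit, and the quantities to look at there are the two carbon-carbon separations across the gap between the partners. In the calculation, 26% into the stretch of the path in which the bonds change, the electronic energy at B3LYP-D3(BJ)/def2-SVP in the gas phase stands at 14.6 kcal/mol above the complex of the two partners; C8-C4 is 2.71 Å long (bond order 0.10), C1-C7 is 1.96 Å long (0.35). The location of the summit is the next question, and the computed path settles it: the transition state lies at 33% of the stretch of the path in which the bonds change. The height of that summit comes out as a 15.7 kcal/mol barrier in electronic energy above the complex of the two partners at B3LYP-D3(BJ)/def2-SVP in the gas phase. A single-point energy on the same geometries yields a 21.0 kcal/mol barrier in electronic energy above the complex of the two partners at ωB97M-V/def2-TZVP//B3LYP-D3(BJ)/def2-SVP in the gas phase.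

Beyond the summit, attention turns to the ring closure. One contact links the carbonyl carbon to the carbon beside the ring oxygen, and the other links the methoxy-bearing carbon to its partner. How do these two contacts stand on the product side? The optimised path shows that 75% into the stretch of the path in which the bonds change, the electronic energy at B3LYP-D3(BJ)/def2-SVP in the gas phase stands at 7.6 kcal/mol above the complex of the two partners; C8-C4 is 2.17 Å long (bond order 0.57), C1-C7 is 1.55 Å long (0.87). How the two bond lengths and the two bond orders at this point stand against those at the point before the summit is left to the reader.

One question remains, that of the sequence of the two closures. Each new bond has its own mark on the path. For the bond at the carbonyl carbon, C1-C7 reaches half of its change at 30% of the stretch of the path in which the bonds change. For the bond at the methoxy-bearing carbon, C8-C4 reaches half of its change at 65% of that stretch. As for the sequence itself, along the path C1-C7 changes before C8-C4.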